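`CC(=O)/[CH:2]=[C:9](/[C:1](C)=O)[NH2:7]`

C9 carries an amino group, N7, and the carbonyl carbon C1 of an acetyl group. C2, the partner of C9 in the carbon-carbon double bond, carries one hydrogen and a second acetyl group. The step as drawn is `CC(=O)/[CH:2]=[C:9](/[C:1](C)=O)[NH2:7]>>CC(=O)[CH:2]([C:1](C)=O)[C-:9]=[NH2+:7]`. The class of this step gathers steps that start from one molecule, drawn from a public data set and recomputed at one level, in each of which, as here, a carbon-carbon bond forms, a carbon-carbon bond breaks, a carbon-nitrogen single bond becomes a double bond and a carbon-carbon double bond becomes a single bond. Of a structure only the changing bonds, and which of them have an atom in common, decide on membership; 10 non-hydrogen atoms is the largest member's size.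

The reactant is an open chain of six carbons, with a carbonyl oxygen on the second and on the fifth, and the amino group on C9 beside C1. It bears no formal charges. Besides C9, C1 is bonded to its methyl group and its carbonyl oxygen. In this one step C9-C1 breaks and C1-C2 forms, so the acetyl group on C9 ends up bonded to C2. C9-C2 drops to a single bond and C9-N7 rises to a double bond. At the saddle point C1, C2 and C9 make up a three-membered ring, and N7 lies outside it. In the product C2 bears both acetyl groups, its hydrogen and C9. C9 now has only two neighbours, C2 and N7, and bears a formal negative charge. N7, with its two hydrogens, bears a formal positive charge.

Both barriers count from the minimum at the reactant end of the path, at B3LYP-D3(BJ)/def2-SVP in the gas phase, with geometries and harmonic frequencies of that level; in this class one molecule passes through the saddle point. Zero-point energy is what a molecule's vibrations keep at absolute zero; a barrier takes in its change from starting point to saddle point. The electronic barrier of this step, 64.4 kcal/mol, becomes 62.9 kcal/mol with zero-point energy: the correction amounts to -1.5 kcal/mol. 110 of this class's steps give a median correction of -2.0 kcal/mol; their middle four fifths span -2.6 kcal/mol to -1.6 kcal/mol; the step told here lies over that range. To estimate a further step of this class, take 2.0 kcal/mol off its electronic barrier and expect to be within 0.6 kcal/mol, as for at least four in five counted steps. The rule's answer for this step is 62.4 kcal/mol, the calculated barrier 62.9 kcal/mol; they part by 0.5 kcal/mol: inside the margin; the margin is the greater distance from the median to an end of the range, so a step past the end nearer the median may still fall inside it.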